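`CC(C)(C)[S@:8](=[O:7])[S:9][CH2:5]c1ccoc1`

Which bonds change when this molecule splits into two?

Let us begin with the reaction as drawn, where a tert-butyl group sits on S8 and a furan ring sits on C5: `CC(C)(C)[S@:8](=[O:7])[S:9][CH2:5]c1ccoc1>>CC(C)(C)[S:8][OH:7].c1cc([CH:5]=[S:9])co1`.

As drawn, from left to right, this step is a syn elimination of a thiosulfinate over five centres, giving a thiocarbonyl compound and a sulfenic acid.

The left side is the single molecule `CC(C)(C)[S@:8](=[O:7])[S:9][CH2:5]c1ccoc1`. In it, O7, S8, S9, C5 and H5 stand in one unbranched run of bonds, with O7 doubly bonded to S8 at one end and H5 on C5 at the other. C5 is a methylene carbon, and H5 is one of its two hydrogens. The furan ring is joined to C5 through a ring carbon that has no bond to the furan oxygen. S8 is drawn with a defined configuration, a mark that it lacks on the product side.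

The right side holds two molecules. The sulfenic acid `CC(C)(C)[S:8][OH:7]` contains S8, O7 and H5, and the thiocarbonyl compound `[S:9]=[CH:5]c1ccoc1` contains C5 and S9.

One bond is new on the product side: H5-O7 forms. Two bonds are gone: H5-C5 breaks, and S9-S8 breaks. In the drawing, S8-O7 drops to a single bond and C5-S9 rises to a double bond. At the transition state, the reacting atoms form a ring of five atoms.

The class is one in which one molecule becomes two; both reaction energies are differences between the separate, relaxed molecules of the two sides, product side less reactant side; the level is B3LYP-D3(BJ)/def2-SVP in the gas phase, for geometries and harmonic frequencies too. This step's reaction energy is 12.7 kcal/mol in electronic energy and 11.0 kcal/mol with zero-point energy: a correction of -1.7 kcal/mol. The correction is a change in zero-point energy, the energy that every vibration keeps even at absolute zero: two molecules made from one have fewer vibrations together than the one had. Leaving the class aside and counting all 8,900 computed steps in which one molecule becomes two, none larger than 27 non-hydrogen atoms, the correction has a median of -3.7 kcal/mol, and four in five lie between -5.0 kcal/mol and -2.4 kcal/mol; for any such step of a class not counted here the rule by the count of molecules says: take 3.7 kcal/mol off its electronic reaction energy; margin 1.3 kcal/mol. In this one class 96 steps are counted: median correction -2.4 kcal/mol, four fifths of them between -2.8 kcal/mol and -1.8 kcal/mol; the step told here stands over that range. With the class known, take 2.4 kcal/mol off a further step's electronic reaction energy to get the one with zero-point energy, with a margin of 0.6 kcal/mol, and at least four in five of the counted corrections lie that near the median; such a margin covers the correction alone and says nothing of how accurate either reaction energy is. For this step the estimate by the count of molecules is 9.0 kcal/mol, the computed value 11.0 kcal/mol: 2.0 kcal/mol away, outside the count's margin of 1.3 kcal/mol. The class's rule, worked likewise: 12.7 kcal/mol less 2.4 kcal/mol gives 10.3 kcal/mol, and that lies 0.7 kcal/mol from the computed 11.0 kcal/mol, outside the class's margin of 0.6 kcal/mol; here the class's rule comes nearer.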